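In the step `C[C@H]1[C@@H](N)[N@@H+:2]2[CH-:1][C@:6]12C>>CC1C(N)[NH:2][CH:1]=[C:6]1C`, a methyl group sits on C6, one hydrogen sits on C1 and one on N2, and the ring carbon next to N2 bears an amino group. The steps of one class all share one pattern of changing bonds between the same elements; in this step a carbon-nitrogen bond breaks and a carbon-carbon single bond becomes a double bond; the members are steps that start from one molecule, taken from a public data set and computed anew. The sorting looks at the changing bonds and at which of them share an atom, at nothing beyond in the molecule; the members hold up to 10 non-hydrogen atoms.

The reactant is a bicycle of five ring atoms, and N2 is its one ring atom that is not carbon. N2, C1 and C6 form a three-membered ring. N2 and C6 also belong to a four-membered ring, closed by two further carbons: the amino-bearing carbon, bonded to N2, and a carbon bearing a second methyl group, bonded to C6. The two rings share the N2-C6 bond. N2 has four bonds, to C1, C6, the amino-bearing carbon and its hydrogen, and carries a formal positive charge. C1 has bonds to N2, C6 and its hydrogen, and carries a formal negative charge, which leaves the molecule neutral overall. C6 has four bonds to non-hydrogen atoms. In the step, the N2-C6 bond breaks and C6-C1 rises to a double bond. The product has one five-membered ring holding that new double bond; its N2 is a neutral amine nitrogen with no formal charge opposite it on C1.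

Both barriers are electronic energies in the gas phase, counted from the minimum at the reactant end of the path, on geometries from B3LYP-D3(BJ)/def2-SVP. This step's barrier reads 12.8 kcal/mol at B3LYP-D3(BJ)/def2-SVP and 14.5 kcal/mol at ωB97M-V/def2-TZVP, a move by +1.7 kcal/mol. The class's own record, 87 steps computed alike: a median move of +2.2 kcal/mol, eight of ten from +0.6 kcal/mol to +4.3 kcal/mol: this step lies inside that span. For a next step of this class computed alike, add the class's median to its barrier at B3LYP-D3(BJ)/def2-SVP and allow 2.1 kcal/mol either way for the barrier at ωB97M-V/def2-TZVP: it held in eight of ten or more of these steps. With nothing added this step's barriers at B3LYP-D3(BJ)/def2-SVP and at ωB97M-V/def2-TZVP lie 1.7 kcal/mol apart; the class's median added gives a sum of 15.0 kcal/mol, 0.5 kcal/mol away: within the allowance. This step belongs to the 87 steps counted.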